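Start with the drawn molecule, `CCC(=O)[C@H:3]1[CH:4]=[CH:7][CH:1]=[CH:6]C1`. A propanoyl group sits on C3, a saturated ring carbon that also carries H3. Next to C3 on one side is C4, the start of a conjugated diene that runs C4, C7, C1, C6; on the other side a ring methylene links C3 to C6. In the step H3-C3 breaks and H3-C6 forms. C3-C4 rises to a double bond and C4-C7 drops to a single bond. C7-C1 rises to a double bond and C1-C6 drops to a single bond. The product `CCC(=O)C1=CC=CCC1` has the ketone attached directly to the diene. In the transition state the ketone's carbonyl group is turned s-trans to the forming C3-C4 double bond.

The forecaster pictured a hydrogen bridging the two ends of the diene unit on one face of the ring. It reasoned that a six-membered ring keeps those ends apart and that the shift should be hard for that reason. The forecaster thought the carbonyl on C3 could spread out some of the character building up there, so that the barrier should be trimmed slightly against the bare ring. For the reaction energy the forecaster argued that the new conjugation of ketone and diene should make the product the more stable side.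

A word on conventions: barriers are counted from the reactant at its lowest located minimum; unless something else is named they are given in electronic energy, in the gas phase, at ωB97M-V/def2-TZVP//B3LYP-D3(BJ)/def2-SVP. The hydrogen shift comes out with a barrier of 40.8 kcal/mol in electronic energy above the reactant at its lowest located minimum at ωB97M-V/def2-TZVP//B3LYP-D3(BJ)/def2-SVP in the gas phase. On the height of that climb, the blind forecast of 34.0 kcal/mol for the barrier in electronic energy above the reactant at its lowest located minimum at ωB97M-V/def2-TZVP//B3LYP-D3(BJ)/def2-SVP in the gas phase came out 6.8 kcal/mol too low. The blind forecast of -4.0 kcal/mol for the reaction energy in electronic energy between the separate, relaxed molecules of the two sides at ωB97M-V/def2-TZVP//B3LYP-D3(BJ)/def2-SVP in the gas phase came out 0.4 kcal/mol too high, which counts as a hit.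

Now the same saddle point in other kinds of energy. With vibrations included at their lowest level, going from electronic energy to electronic energy with zero-point energy at B3LYP-D3(BJ)/def2-SVP in the gas phase lowers the barrier, counted from the reactant at its lowest located minimum, by 3.3 kcal/mol. The enthalpy of activation is the difference in heat content between the saddle point and the reactant, thermal terms included. For this step, going from electronic energy to enthalpy at B3LYP-D3(BJ)/def2-SVP in the gas phase lowers the barrier, counted from the reactant at its lowest located minimum, by 3.6 kcal/mol. The harmonic treatment yields a barrier of 38.0 kcal/mol in free energy (harmonic, 1 atm) above the reactant at its lowest located minimum at ωB97M-V/def2-TZVP//B3LYP-D3(BJ)/def2-SVP in the gas phase. Handling the soft vibrations separately leaves a barrier of 37.8 kcal/mol in free energy (low modes after Grimme, 1 atm) above the reactant at its lowest located minimum at ωB97M-V/def2-TZVP//B3LYP-D3(BJ)/def2-SVP in the gas phase. The other standard state has a barrier of 37.8 kcal/mol in free energy (low modes after Grimme, 1 M) above the reactant at its lowest located minimum at ωB97M-V/def2-TZVP//B3LYP-D3(BJ)/def2-SVP in the gas phase.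

Last comes the method applied to the fixed geometries: with the saddle point and the minima on both sides kept as optimised at B3LYP-D3(BJ)/def2-SVP, the barrier in electronic energy above the reactant at its lowest located minimum in the gas phase comes to 38.8 kcal/mol at B3LYP-D3(BJ)/def2-SVP, 37.0 kcal/mol at PBE0-D3(BJ)/def2-SVP, 37.0 kcal/mol at PBE0-D3(BJ)/def2-TZVP and 40.8 kcal/mol at ωB97M-V/def2-TZVP.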